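Looking at `C[C:7](O/[N:3]=[CH:4]\[CH3:2])=[CH2:6]>>C[C:7]12O[N:3]1[CH2:4][CH2:2][CH2:6]2`, which bonds move, and how high is the climb?

Start with the drawing. On the left, C7 carries a methyl group and an oxygen, and its double bond runs to the methylene end C6. That oxygen is joined to N3, N3 is double-bonded to C4, and C4 bears one hydrogen and the methyl carbon C2, which holds H2. On the right, C7, N3 and the oxygen make a three-membered ring, while C7, N3, C4, C2 and C6 make a five-membered ring. The methyl group on C7 stays as it is, and the oxygen keeps both of its neighbours. So three bonds must form, C6-C2, C4-H2 and C7-N3, and C2-H2 breaks. C4-N3 drops to a single bond, and C7-C6 drops to a single bond as well.

From these structures alone, a forecaster reasoned that the hydrogen shift would be the first motion. It expected C2-H2 to change before C4-H2, with H2 pulled away from C2 before C4 could bind it. Only then would C2 reach C6 and N3 close onto C7, so the path should run in two stages. The forecaster reasoned that losing two double bonds would make the step uphill, and that this would push the transition state late. It thought the barrier should be raised by the shift from a plain methyl group and by the assembly of two rings.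

For the numbers that follow, unless something else is named, an energy here is an electronic energy at B3LYP-D3(BJ)/def2-SVP in the gas phase, and a barrier is counted from the minimum at the reactant end of the path. Throughout, by bond order is meant the Wiberg bond order in the IAO basis.

Look at the atoms around H2, namely C2 and C4, and at the two ring contacts beside them: at 24% of the stretch of the path in which the bonds change the electronic energy at B3LYP-D3(BJ)/def2-SVP in the gas phase is 86.6 kcal/mol above the minimum at the reactant end of the path, with C6-C2 at 2.45 Å (bond order 0.17), C4-H2 at 1.31 Å (0.40), C7-N3 at 2.09 Å (0.13), C2-H2 at 1.43 Å (0.47).

Where does the transition state lie? The transition state lies at 33% of the stretch of the path in which the bonds change. The blind forecast that the transition state would be late does not hold: the four forming and breaking bonds have made 48% of their change in bond order at the transition state, on average: by that measure (under 40% early, over 60% late) it is central; where it lies on the way, in per cent of the stretch, is another measure.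

Do the bonds change together or one after the other? Along the path C6-C2 lags behind C4-H2, and along the path C7-N3 lags behind C2-H2. Concerning H2 itself, the blind forecast that C2-H2 would change before C4-H2 along the path has the numbers leaning for it: the bond orders put C2-H2 slightly ahead, though not by enough on every measure for a firm call. As for the form of the path, the forecast that the path would run in two stages does not hold: the path runs in one stage.

How high is the climb? The calculation gives a 91.8 kcal/mol barrier in electronic energy above the minimum at the reactant end of the path at ωB97M-V/def2-TZVP//B3LYP-D3(BJ)/def2-SVP in the gas phase. The path's own profile stands at a 90.8 kcal/mol barrier in electronic energy above the minimum at the reactant end of the path at B3LYP-D3(BJ)/def2-SVP in the gas phase. The blind forecast of 45.0 kcal/mol for the barrier in electronic energy above the minimum at the reactant end of the path at B3LYP-D3(BJ)/def2-SVP in the gas phase was 45.8 kcal/mol too low.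

Turn to C6-C2 and C7-N3, the bonds that close the rings: at 100% of the stretch of the path in which the bonds change the electronic energy at B3LYP-D3(BJ)/def2-SVP in the gas phase is 29.1 kcal/mol above the minimum at the reactant end of the path, with C6-C2 at 1.82 Å (bond order 0.94), C4-H2 at 1.11 Å (0.93), C7-N3 at 1.65 Å (0.84), C2-H2 at 2.17 Å (0.00). The point at 100% of that stretch is not the path's end: its energy stands 33.0 kcal/mol above the minimum at the product end of the path. The calculation finds a reaction energy of -3.9 kcal/mol in electronic energy between the minima at the two ends of the path at B3LYP-D3(BJ)/def2-SVP in the gas phase. At this level, the forecast that the step would be uphill does not hold.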